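How high is the barrier of this step, and is "the barrier" a single number at all?

Let us begin with what the drawing shows: `Fc1cccc(/[CH:7]=[S+:2]/[O-:8])c1.CS[CH:9]=[CH2:3]>>CS[C@H:9]1[C@@H:7](c2cccc(F)c2)[S:2][O:8][CH2:3]1`. On the left, C7 carries one hydrogen and an aryl ring with a fluorine on it. C7 stands double-bonded to S2, which bears a formal positive charge, and S2 holds O8, which bears a formal negative charge. On the alkene, C9 carries the methylthio group, and C3 is a methylene end. Two bonds form, C7-C9 and O8-C3, and a ring of five atoms closes: C7, S2, O8, C3 and C9. C7-S2 drops to a single bond, and C9-C3 drops to a single bond.

As drawn, from left to right, this step is a 1,3-dipolar cycloaddition of a sulfine (a thiocarbonyl oxide) to an alkene.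

What should one expect from these structures alone? The forecaster reasoned that O8 should be the nucleophilic end of the dipole and C7 the electrophilic end. It thought that C3 should be the nucleophilic carbon of the alkene and that C9 should favour cationic character. Pairing C7 with C9 and O8 with C3 would then be electronically mismatched. The forecaster concluded that the transition state could draw little profit from charge transfer and that the barrier should be raised against the opposite orientation. For the reaction energy, two new sigma bonds were expected to replace one pi bond and the pi system of the sulfine. The forecaster argued that the weak sulfur-oxygen single bond in the product should leave the step clearly exothermic but less so than cycloadditions that form only strong bonds.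

Now to the energies. The level is ωB97M-V/def2-TZVP//B3LYP-D3(BJ)/def2-SVP in the gas phase and the energies are given in electronic energy, unless something else is named; a barrier is counted from the separated molecules. The calculation finds a barrier of 18.0 kcal/mol in electronic energy above the separated molecules at ωB97M-V/def2-TZVP//B3LYP-D3(BJ)/def2-SVP in the gas phase. The blind forecast of 20.0 kcal/mol for the barrier in electronic energy above the separated molecules at ωB97M-V/def2-TZVP//B3LYP-D3(BJ)/def2-SVP in the gas phase came out 2.0 kcal/mol too high, which counts as a hit.

Next, keep the geometries and swap the method. On the geometries optimised at B3LYP-D3(BJ)/def2-SVP, the saddle point's and those of the minima on both sides, the barrier in electronic energy above the separated molecules in the gas phase comes to 5.6 kcal/mol at B3LYP-D3(BJ)/def2-SVP, 5.1 kcal/mol at PBE0-D3(BJ)/def2-SVP, 14.0 kcal/mol at PBE0-D3(BJ)/def2-TZVP and 18.0 kcal/mol at ωB97M-V/def2-TZVP. As shifts, set against B3LYP-D3(BJ)/def2-SVP, PBE0-D3(BJ)/def2-SVP//B3LYP-D3(BJ)/def2-SVP moves the barrier, counted from the separated molecules, by 0.6 kcal/mol, which counts as about the same, both in electronic energy in the gas phase. Beside it, set against B3LYP-D3(BJ)/def2-SVP, PBE0-D3(BJ)/def2-TZVP//B3LYP-D3(BJ)/def2-SVP raises the barrier, counted from the separated molecules, by 8.3 kcal/mol, both in electronic energy in the gas phase.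

Where does the step lead? The path ends with a reaction energy of -27.0 kcal/mol in electronic energy between the minima at the two ends of the path at ωB97M-V/def2-TZVP//B3LYP-D3(BJ)/def2-SVP in the gas phase. Its two ends also show a reaction energy of -29.6 kcal/mol in electronic energy between the minima at the two ends of the path at B3LYP-D3(BJ)/def2-SVP in the gas phase. The calculation adds a reaction energy of -33.7 kcal/mol in electronic energy between the separate, relaxed molecules of the two sides at ωB97M-V/def2-TZVP//B3LYP-D3(BJ)/def2-SVP in the gas phase. The blind forecast of -28.0 kcal/mol for the reaction energy in electronic energy between the separate, relaxed molecules of the two sides at ωB97M-V/def2-TZVP//B3LYP-D3(BJ)/def2-SVP in the gas phase came out 5.7 kcal/mol too high.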